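`C[C:6](CCC#N)([CH3:3])[N+:9](C)(C)[O-:8]>>C[C:6](CCC#N)=[CH2:3].C[N:9](C)[OH:8]`

`C[C:6](CC(F)F)([CH3:3])[N+:9](C)(C)[O-:8]>>C[C:6](CC(F)F)=[CH2:3].C[N:9](C)[OH:8]`

The two reactions drawn here belong to one class: read from left to right, each is a Cope elimination.

What stays the same in the cyanomethyl member and the difluoromethyl member is the reacting core. Each starts from a tertiary amine oxide in which N9 bears two methyl groups and a formal positive charge, O8 bears a formal negative charge, and N9 is bonded to the quaternary carbon C6. C6 also carries two methyl groups, and C3 is the carbon of one of them. In both members the H3-O8 bond forms, and the H3-C3 and C6-N9 bonds break. C3-C6 rises to a double bond. The remaining substituent on C6 is a methylene group, and this methylene carries the one group that is changed: a cyanomethyl group in the cyanomethyl member, a difluoromethyl group in the difluoromethyl member. The changed group thus stands not on a reacting atom but on an atom next to one, with the methylene between it and C6. Each member gives two products. One is dimethylhydroxylamine, with the former H3 on O8 and a neutral N9. The other is an alkene with C3 as its methylene end, and C6 keeps its other methyl group and the chain that ends in the changed group.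

All barriers here are electronic energies in the gas phase; a gap is called only where it is larger than 1.0 kcal/mol; either member's barrier starts from the reactant at its lowest located minimum; no structure is optimised anew for either level: the geometries are those of B3LYP-D3(BJ)/def2-SVP.

At B3LYP/def2-SVP the calculation gives 16.2 kcal/mol for the cyanomethyl member and 15.3 kcal/mol for the difluoromethyl member, a gap of 0.9 kcal/mol: too close to call.

At B3LYP-D3(BJ)/def2-SVP the barrier is 18.0 kcal/mol for the cyanomethyl member and 16.9 kcal/mol for the difluoromethyl member; between the two lies a gap of 1.1 kcal/mol, the difluoromethyl member being the lower.

The change from B3LYP/def2-SVP to B3LYP-D3(BJ)/def2-SVP moves the cyanomethyl member's barrier by +1.8 kcal/mol and the difluoromethyl member's by +1.6 kcal/mol; with its sign, as the difluoromethyl member's barrier less the cyanomethyl member's, the gap reads -0.9 kcal/mol and then -1.1 kcal/mol: a move of 0.2 kcal/mol.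

For the 65 pairs counted in this class, which 82 reactions make up, by size, the median move is 1.0 kcal/mol for a barrier and 0.7 kcal/mol for a gap, and eight gaps of ten move by 1.8 kcal/mol or less; taken over the 49 pairs whose gap is called at B3LYP/def2-SVP: the same order at B3LYP-D3(BJ)/def2-SVP in 45, the other order in none, too close to call in 4; this pair is one of those counted.

When a further pair of the class is taken up, carry the gap over from B3LYP/def2-SVP to B3LYP-D3(BJ)/def2-SVP unchanged and allow 1.8 kcal/mol, which covers eight cases of ten; a single barrier moves further, though by less than twice as much: 1.0 kcal/mol in the median against 0.7 kcal/mol; these numbers leave aside how near either level comes to the truth.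

With 0.2 kcal/mol, the move of this pair's gap lies within the allowance of 1.8 kcal/mol; and an order that cannot be called at B3LYP/def2-SVP is called at B3LYP-D3(BJ)/def2-SVP: the lower barrier is the difluoromethyl member's.

How often such an estimate holds was counted on some computed cases of the class; for further cases it may hold less often.

On the same geometries the more reliable ωB97M-V/def2-TZVP gives barriers of 27.6 kcal/mol for the cyanomethyl member and 26.8 kcal/mol for the difluoromethyl member.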